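`C[C@@:3]12CC[C@@H:7]([N:4]=[N:9]1)[N:8]=[N:1]2>>C[C:3]1=[N:9][N:4]=[CH:7]CC1.[N:8]#[N:1]`

`C[C@:3]12[C@H](C(N)=O)C[C@H:7]([N:4]=[N:9]1)[N:8]=[N:1]2>>C[C:3]1=[N:9][N:4]=[CH:7]C[C@H]1C(N)=O.[N:8]#[N:1]`

Read from left to right, both reactions drawn here are of one class: each is a retro-Diels-Alder loss of dinitrogen from the bridged adduct of an azine and an alkene or allene.

Both reactions share one core. Each reactant is a bicycle with C3, which carries a methyl group, and C7, which carries a hydrogen, at its bridgeheads. Three bridges of two atoms each join C3 to C7: N9 and N4, double-bonded to each other; N1 and N8, also double-bonded to each other; and two carbons. In both the hydrogen member and the carbamoyl member, C3-N1 and N8-C7 break, and no bond forms between atoms that were apart. N1 and N8 leave as dinitrogen, in which N1-N8 is a triple bond. In the nitrogen bridge that stays, C3-N9 rises to a double bond, C7-N4 rises to a double bond, and N4-N9 drops to a single bond. The other product is a six-membered ring of C3, N9, N4, C7 and the two bridge carbons, with the methyl group on C3. The one change between the members lies in the carbon bridge. In the hydrogen member, the bridge carbon bonded to C3 is a methylene carbon; in the carbamoyl member, that carbon carries a carbamoyl group in place of one hydrogen. The group sits next to the reacting atom C3, on a carbon whose own bonds stay as drawn, and it remains there in the six-membered product. The other bridge carbon, a methylene carbon in both members, links that position to C7.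

The numbers compared are electronic energies in the gas phase; no lower barrier is named where the two lie within 1.0 kcal/mol; no structure is optimised anew for either level: the geometries are those of B3LYP-D3(BJ)/def2-SVP; for either member a barrier is the height above the reactant at its lowest located minimum. For the hydrogen member the barrier at B3LYP-D3(BJ)/def2-SVP is 9.8 kcal/mol, for the carbamoyl member it is 9.2 kcal/mol; at 0.6 kcal/mol apart the two are too close to call. The barriers at ωB97M-V/def2-TZVP are 12.9 kcal/mol for the hydrogen member and 11.7 kcal/mol for the carbamoyl member; the carbamoyl member's is the lower by 1.2 kcal/mol. Set against B3LYP-D3(BJ)/def2-SVP, ωB97M-V/def2-TZVP moves the hydrogen member's barrier by +3.1 kcal/mol and the carbamoyl member's by +2.5 kcal/mol; with its sign, as the carbamoyl member's barrier less the hydrogen member's, the gap reads -0.6 kcal/mol and then -1.2 kcal/mol: a move of 0.6 kcal/mol. For the 416 pairs counted in this class, which 385 reactions make up, a gap moves by 0.2 kcal/mol in the median where a barrier moves by 3.4 kcal/mol (sizes alone), and by 0.4 kcal/mol or less in eight pairs of ten; of the 71 pairs whose gap is called at B3LYP-D3(BJ)/def2-SVP, the order at ωB97M-V/def2-TZVP is the same in 56, the reverse in none and too close to call in 15; this pair is one of those counted. Where a further pair of the class comes in, the gap at ωB97M-V/def2-TZVP is usually found within 0.4 kcal/mol of the gap at B3LYP-D3(BJ)/def2-SVP; the barriers themselves move at least twice as far: 3.4 kcal/mol in the median against 0.2 kcal/mol; how true either level is lies outside these numbers. Worked on this pair: a move of 0.6 kcal/mol, beyond the allowance of 0.4 kcal/mol; too close to call at B3LYP-D3(BJ)/def2-SVP, the pair's order is called at ωB97M-V/def2-TZVP: the carbamoyl member has the lower barrier.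

How often such an estimate holds was counted on some computed cases of the class; for further cases it may hold less often.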